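`C/[N:8]=[N+:2](/[NH-:9])[C:6](C)=O`

N9-C6 to make and C6-N2 to break: those are the two bonds to look for in `C/[N:8]=[N+:2](/[NH-:9])[C:6](C)=O>>C/[N:8]=[N:2]/[NH:9][C:6](C)=O`. A carbon-nitrogen bond forms and a carbon-nitrogen bond breaks: this step and the other members of its class, steps that start from one molecule, taken from two public data sets and computed anew, share this pattern of bonds. The class takes in which changing bonds share an atom and leaves out all else in a structure; in size the members go up to 9 non-hydrogen atoms.

What is the reactant? It is an open-chain molecule built on three nitrogens in a row with N2 in the middle, and it carries formal charges on neighbouring atoms: plus on N2, minus on N9. N2 has three neighbours, namely N8, N9 and C6. N8 is joined to N2 by a double bond and bears a methyl group. N9 stands at the end of the nitrogen chain and bears one hydrogen and the negative charge. And what is C6? It is the carbonyl carbon of an acetyl group, with a double bond to oxygen and a methyl group of its own, and in the reactant this group sits on the central nitrogen N2. Which atom is the new partner of C6? It is N9, the neighbour of N2, and the two changing bonds share C6. The product carries no formal charges. In it, N9 is an amide nitrogen bearing its hydrogen and the acetyl group, and N2 bears N8 and N9 alone.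

B3LYP-D3(BJ)/def2-SVP for energies, geometries and harmonic frequencies alike, an ideal gas at 298.15 K and 1 atm; in this class one molecule passes through the saddle point, and barriers count from the minimum at the reactant end of the path. To the electronic barrier are added the changes in zero-point energy and thermal enthalpy and the entropy term, which is minus the temperature times the change in entropy. In free energy the barrier of this step reads 19.3 kcal/mol, in electronic energy 20.6 kcal/mol: they differ by the correction, -1.3 kcal/mol. 49 of this class's steps give a median correction of -1.8 kcal/mol; their middle four fifths span -3.2 kcal/mol to -1.0 kcal/mol; the step told here lies inside that range. To estimate a further step of this class, take 1.8 kcal/mol off its electronic barrier and expect to be within 1.4 kcal/mol, as for at least four in five counted steps. Checked on this step itself: 18.8 kcal/mol from the rule, 19.3 kcal/mol from the calculation, a distance of 0.5 kcal/mol, inside the margin.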